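Study note for later, drawing first: `C/[C:7]([N:5]=[N+:1]=[N-:2])=[N:9]\c1cccc(F)c1>>C[c:7]1[n:5][n:1][n:2][n:9]1-c1cccc(F)c1`. As drawn, from left to right, this step is an azide-tetrazole ring closure. C7 carries a methyl group, and it is also joined to the azide chain through N5 and to N9 by a double bond. N9 carries the aryl group, a phenyl ring with a fluorine meta to the ring carbon bound to N9. The azide chain runs N5, N1, N2, with a formal positive charge on N1 and a formal negative charge on the terminal N2. The open chain therefore has N2 at one end and the aryl-bearing N9 at the other. The one bond that forms is N9-N2, and no bond breaks. With the product written in alternating single and double bonds, C7-N5 rises to a double bond, and N9-C7 and N5-N1 each drop to a single bond. The product is a five-membered ring of one carbon and four nitrogens, and it has no formal charges. The structures are the gas-phase ones throughout, and a solvent model is laid on them in single-point calculations; one level serves throughout, B3LYP-D3(BJ)/def2-SVP, and the energies are electronic; a barrier is counted from the reactant at its lowest located minimum. In the gas phase this step's barrier is 14.4 kcal/mol; in a conductor-like polarizable continuum model of toluene it is 14.1 kcal/mol, a shift of -0.3 kcal/mol with the change of medium. Among the steps counted for the class, 414 in all, the shifts centre on a median of -0.6 kcal/mol, with eight of ten inside -0.9 kcal/mol to -0.2 kcal/mol; this step belongs to those counted and lies within that span. Should a further step of the class come up, its barrier in the gas phase less 0.6 kcal/mol stands for the one in the conductor-like model of toluene; the margin on that is 0.4 kcal/mol, the span's greatest distance from the median; such a margin leaves the continuum model's own error aside; at 0.4 kcal/mol the margin is over half of the median's 0.6 kcal/mol: the rule says which way the barrier shifts rather than how far. Carried out on this step, the rule gives 14.4 kcal/mol less 0.6 kcal/mol, that is 13.8 kcal/mol; the barrier computed in the conductor-like model of toluene is 14.1 kcal/mol; the gap, 0.3 kcal/mol, lies inside the margin; the barrier in the gas phase, left as it is, lies just as far from the value computed in the conductor-like model of toluene, 0.3 kcal/mol.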